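What can be said of a ring like `O=[c:5]1[o:7][cH:8][n:1][nH:2]1` before any number is at hand? The forecaster thought at once of a ring that splits into two fragments in a single motion. The drawn structures show what has to happen. The ring has five atoms. N2-C5 breaks and C8-O7 breaks. One fragment is `O=[C:5]=[O:7]`, built around C5, and the other is `[N+:1](=[CH-:8])=[NH:2]`, which keeps C8, N1 and N2 in a chain.

How high should the climb be? The forecaster reasoned that the ring is stabilised by delocalisation of the N2 lone pair and the carbonyl group. It reasoned that one fragment would be very stable, but that the other would be a dipole of high energy. The forecaster argued that two sigma bonds are given up against a limited return in pi bonding, so the barrier should stand above the reaction energy.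

Which of the two bonds should be the more stretched at the saddle point? The forecaster pictured the reverse reaction. It reasoned that the nitrogen end of the dipole would attack the carbon of the other fragment first, so that this bond should be the last to go in the forward direction. N2-C5 was therefore expected to be only partly stretched. The forecaster judged the carbon-oxygen bond to be the weaker one, and it expected C8-O7 to be further gone.

Where on the path should the saddle point sit? The forecaster reasoned that the products lie high in energy, so the transition state should look like the fragments. It guessed a late transition state.

So much for what the structures suggest to a reader. What has to be known next is the geometry itself, and the starting point comes before the saddle point. The optimised ring has N2-C5 measuring 1.37 Å at the reactant end of the path and C8-O7 measuring 1.35 Å. Those are the values against which any stretching is to be read.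

How long is the nitrogen-carbon bond where the energy peaks? The calculation finds N2-C5 measuring 1.72 Å at the transition state. On this distance, the forecast of 1.95 Å for N2-C5 was 0.23 Å too long.

And the carbon-oxygen bond at the same point? The saddle point shows C8-O7 measuring 2.34 Å. The forecast of 2.15 Å for C8-O7 was 0.19 Å too short.

A length alone does not say how much bonding is left, and a second measure is needed. A word on that measure: the charges are IAO charges and the bond orders are of Wiberg's kind, in the IAO basis, at B3LYP-D3(BJ)/def2-SVP. By it, the saddle point keeps a bond order of 0.55 for N2-C5 at the transition state and a bond order of 0.19 for C8-O7. What of the bonds that stay in the fragments? In the same structure there is a bond order of 1.60 for C5-O7, a bond order of 2.26 for C8-N1 and a bond order of 1.33 for N2-N1.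

How far along is each breaking bond on its own scale? For the nitrogen-carbon bond, N2-C5 has covered 53% of the way to its product bond order. For the other, C8-O7 has covered 83% of the way to its product bond order. As a summary figure, on average the two breaking bonds stand at 68% of their change in bond order. As to the place of the saddle point on the path: the blind forecast that the transition state would be late holds: the transition state is late.

Does charge move while the ring opens? The ring oxygen is the atom to ask about, and the calculation has O7 with a charge of -0.30 e at the reactant end of the path and then O7 with a charge of -0.47 e at the transition state. Its former partner is C8 with a charge of 0.16 e at the reactant end of the path and then C8 with a charge of 0.04 e at the transition state.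

One question is left, the energy, and it needs a convention before it can be answered. Here barriers are counted from the minimum at the reactant end of the path; unless something else is named they are given in electronic energy, in the gas phase, at ωB97M-V/def2-TZVP//B3LYP-D3(BJ)/def2-SVP. Between the two ends, the computed path has a reaction energy of 42.9 kcal/mol in electronic energy between the minima at the two ends of the path at ωB97M-V/def2-TZVP//B3LYP-D3(BJ)/def2-SVP in the gas phase. What does it cost to reach the top? The ring opening has a barrier in electronic energy above the minimum at the reactant end of the path at ωB97M-V/def2-TZVP//B3LYP-D3(BJ)/def2-SVP in the gas phase that comes to 64.4 kcal/mol. Against that height, the blind forecast of 48.0 kcal/mol for the barrier in electronic energy above the minimum at the reactant end of the path at ωB97M-V/def2-TZVP//B3LYP-D3(BJ)/def2-SVP in the gas phase was 16.4 kcal/mol too low.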